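Consider `C=C1C[N:5]=[N:9]1.[OH2:11]>>C=C1C[N:5]([OH:11])[NH:9]1` as the first reaction and `C[N:7]=[CH2:10].C/N=[CH:8]/[CH:12]=O>>C/N=[CH:8]/[CH2:10][N:7](C)[CH:12]=O` as the second reaction. Of the water addition across the ring's nitrogen-nitrogen double bond and the formyl shift from imine carbon to imine nitrogen, which reaction has the higher barrier in electronic energy, and does the same reaction carry the higher barrier in free energy?

The first reaction starts from a small ring, `C=C1C[N:5]=[N:9]1`. The ring has four atoms: two nitrogens joined by a double bond, a methylene carbon, and a carbon that carries an exocyclic methylene group. N5 is the nitrogen bonded to the ring methylene carbon. N9 is the nitrogen bonded to the carbon that bears the exocyclic double bond. The partner is water, `[OH2:11]`, with O11 and H11 as its named atoms; its unnamed hydrogen stays on O11 throughout.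

In the product, `C=C1C[N:5]([OH:11])[NH:9]1`, the oxygen O11 sits on N5 as a hydroxy group and the former H11 sits on N9. N9-H11 forms, and N5-O11 forms. O11-H11 breaks. N5-N9 drops to a single bond. The ring survives the change: the same four atoms enclose it in the product, and the ring methylene carbon and the exocyclic methylene group are drawn as they were at the start. What is new at the end is a ring with two singly bonded nitrogens, one bearing a hydroxy group and the other a hydrogen.

The second reaction contains no ring in any drawn structure. The imine `C[N:7]=[CH2:10]` has a methyl group on N7 and a methylene end at C10, and these two atoms are joined by a double bond. Its partner, `C/N=[CH:8]/[CH:12]=O`, is an imine as well. Its carbon C8 carries a formyl group, the carbon of that group is C12, and its nitrogen carries a methyl group.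

In the product, `C/N=[CH:8]/[CH2:10][N:7](C)[CH:12]=O`, C10-C8 forms, and N7-C12 forms. C12-C8 breaks. C10-N7 drops to a single bond. The formyl group has thus left C8 and stands on N7, which now bears the methyl group, the formyl group and C10. N7 has become the nitrogen of a formamide. C8 keeps its double bond to the unlabelled imine nitrogen, and that nitrogen keeps its methyl group. The carbon-oxygen double bond of the formyl group is also drawn unchanged. What is new at the end is a chain in which a methylene carbon links an imine carbon to a formamide nitrogen.

The two drawings share their bookkeeping. In each, two bonds form, one bond breaks, and one double bond drops to a single bond. In both reactions the reacting atoms form a ring of four atoms at the transition state. In the water addition those four are N5, N9, H11 and O11. In the formyl shift they are C10, C8, C12 and N7.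

The drawings part in which elements take part. The water addition changes bonds among nitrogen, oxygen and hydrogen, and its carbon skeleton is carried through intact. The formyl shift changes bonds among carbon and nitrogen, and a whole formyl group moves from one atom to another.

Across the pair, one or more of the bonds that form or break in the first reaction end at a hydrogen atom, in the second reaction none does; both start from two molecules and end as one; the two are paired because their electronic barriers lie within 5.0 kcal/mol, their heavy atoms within three, they share no molecule and are not of one class.

The drawing of the water addition places O11 and H11 on the ring nitrogens N5 and N9. The drawing of the formyl shift places C12 on N7 and C10 on C8.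

All barriers here stand at ωB97M-V/def2-TZVP on geometries from B3LYP-D3(BJ)/def2-SVP in the gas phase; each barrier is counted from the separated molecules. Zero-point and thermal terms come from a frequency calculation at B3LYP-D3(BJ)/def2-SVP, at 298.15 K.

The barrier of the first reaction, kind by kind, in kcal/mol: 60.9 (electronic energy), 60.5 (with zero-point energy), 59.3 (enthalpy), 69.9 (free energy, harmonic, 1 atm), 68.1 (free energy, low modes after Grimme, 1 M). From electronic energy to free energy, the second reaction's barrier in kcal/mol reads 59.2 (electronic energy), 59.9 (zero-point energy added), 59.2 (enthalpy), 71.7 (free energy, harmonic, 1 atm), 70.1 (free energy, low modes after Grimme, 1 M).

From 1 atm to 1 M both free-energy barriers fall by 1.9 kcal/mol at 298.15 K (RT ln 24.46): in each reaction two molecules become one saddle point. The low modes' treatment after Grimme moves the first reaction's barrier by about +0.1 and the second's by about +0.4 kcal/mol in the last step, apart from the standard state.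

The first reaction's barrier is the higher by 1.7 kcal/mol in electronic energy and the lower by 2.0 kcal/mol in free energy (low modes after Grimme, 1 M): the two have changed places. Zero-point energy gives -1.1, the step to enthalpy -0.5, the step to free energy -1.9 and the last step -0.2 kcal/mol to the first reaction's barrier less the second's; a plus raises the first reaction's barrier against the second's. Of the four steps the step to free energy moves the gap most; in 42 of every 100 pairs of this kind (a hydrogen at the changing bonds in one reaction alone; both from two molecules to one) chosen as this one is, computed alike, in which one step leads at all, the same step leads. From enthalpy to free energy (harmonic, 1 atm) the second reaction's barrier shifts by +12.5 and the first reaction's by +10.6 kcal/mol; 1.9 kcal/mol lies between the two steps, and the higher one is the second reaction's. The first reaction: translation +10.1, rotation +2.6, vibrations -2.1 kcal/mol: together the step of +10.6 kcal/mol from enthalpy to free energy (harmonic, 1 atm). The second reaction: translation +10.7, rotation +5.4, vibrations -3.6 kcal/mol: together the step of +12.5 kcal/mol from enthalpy to free energy (harmonic, 1 atm). The gap between the two steps comes from the motion of whole molecules (translation and rotation), 3.4 kcal/mol; 1.5 kcal/mol of it is taken back by the vibrations; in 82 of 100 pairs of this kind in which this step leads the larger of the two differences comes from the motion of whole molecules. As in 67 of 100 pairs of this kind, the reaction with a hydrogen among the atoms whose bonds form or break has the lower zero-point step; this share is counted over all pairs of the kind, and asks only which zero-point step is the lower.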